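In `C[CH:3]=[C:6]=O.COC(OC)[CH:9]=[O:7]>>COC(OC)[C@H:9]1[C@H:3](C)[C:6](=O)[O:7]1`, two new bonds have to be made, C3-C9 and C6-O7, and the double bonds C3-C6 and C9-O7 each drop to a single bond. As drawn, from left to right, this step is a [2+2] cycloaddition of a ketene with a carbonyl compound to a beta-lactone. The left side holds two molecules. The ketene `C[CH:3]=[C:6]=O` carries a methyl group and a hydrogen on C3, and C6 has nothing on it beyond C3 and an oxygen that bears no label. The aldehyde `COC([CH:9]=[O:7])OC` has O7 as its carbonyl oxygen, and C9 carries a hydrogen and a carbon that bears two methoxy groups and a hydrogen of its own. The right side holds one molecule, `COC(OC)[C@@H:9]1[O:7][C:6](=O)[C@H:3]1C`, with a four-membered ring of C3, C6, O7 and C9. C6 bears the unlabelled oxygen as a carbonyl group outside the ring. O7, a carbonyl oxygen on the left, is a ring oxygen on the right, with C6 and C9 as its neighbours. C3 and C9 each hold four different groups on the right, and the drawing fixes the configuration at both. The comparison is of electronic energies in the gas phase; a reaction energy is the difference between the separate, relaxed molecules of the two sides; the geometries come from B3LYP-D3(BJ)/def2-SVP and stay the same at both levels. This step's reaction energy is -33.7 kcal/mol at B3LYP/def2-SVP and -39.2 kcal/mol at B3LYP-D3(BJ)/def2-SVP; the shift is -5.5 kcal/mol. Over 383 counted steps of this class, the same change of level shifts the reaction energy by -5.6 kcal/mol in the median, by -7.2 kcal/mol to -4.3 kcal/mol in eight of ten; this step, one of those counted, lies inside that span. For a further step in this class, the class's rule gives that step's reaction energy at B3LYP-D3(BJ)/def2-SVP as the one at B3LYP/def2-SVP less 5.6 kcal/mol, allowing 1.6 kcal/mol, that span's farthest reach from its median; it is the shift's spread that the margin measures: how near either level comes to the true value is another matter. Applied to this step, the rule turns -33.7 kcal/mol into -39.3 kcal/mol (less 5.6 kcal/mol), against -39.2 kcal/mol at B3LYP-D3(BJ)/def2-SVP, 0.1 kcal/mol away, inside the margin.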